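`[CH:7]#[N+:8][NH-:2].C[Si](C)(C)O[CH:5]=[CH2:3]`

Question: the bonds C7-C5 and N2-C3 have to be made in `[CH:7]#[N+:8][NH-:2].C[Si](C)(C)O[CH:5]=[CH2:3]>>C[Si](C)(C)O[C@H:5]1[CH:7]=[N:8][NH:2][CH2:3]1`; what does this step look like atom by atom, and what barrier does the calculation give for it?

The step drawn here, read from left to right, is a 1,3-dipolar cycloaddition of a nitrile imine to an alkene.

The nitrile imine is a chain of three heavy atoms: C7 carries one hydrogen and a triple bond to N8, N8 bears the formal positive charge and is joined to N2, and N2 carries one hydrogen and the formal negative charge. The alkene has its double bond between C5 and C3: C5 carries one hydrogen and the trimethylsilyloxy group, and C3 is a methylene end. C5-C3 drops to a single bond, and C7-N8, triple as drawn, becomes the double bond of the product. The product is a five-membered ring of C5, C7, N8, N2 and C3, with both formal charges gone. C5 keeps the trimethylsilyloxy group and is drawn there as a stereocentre.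

The level is B3LYP-D3(BJ)/def2-SVP throughout, and the kind of energy is electronic; every barrier is taken from the separated molecules; the structures are the gas-phase ones throughout, and a solvent model is laid on them in single-point calculations. For this step the calculation gives a barrier of 6.9 kcal/mol in the gas phase and of 8.6 kcal/mol in a conductor-like polarizable continuum model of toluene, and the shift is +1.7 kcal/mol. Across the 217 steps counted in this class, eight of ten shifts lie from +0.8 kcal/mol to +1.7 kcal/mol, around a median of +1.2 kcal/mol; this step, itself counted, lies at the upper edge of that span. With a further step of the class in view, the barrier in the gas phase plus 1.2 kcal/mol serves as the estimate of the one in the conductor-like model of toluene; the margin on that is 0.5 kcal/mol, the farthest that the span runs from its median; what the margin covers is the shift's spread among the counted steps, not a model's error. Carried out on this step, the rule gives 6.9 kcal/mol plus 1.2 kcal/mol, that is 8.1 kcal/mol; in the conductor-like model of toluene the calculation finds 8.6 kcal/mol, a distance of 0.5 kcal/mol, inside the margin; the barrier in the gas phase, left as it is, lies 1.7 kcal/mol from the value computed in the conductor-like model of toluene.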